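The forecaster could see two drawn molecules, the ring they close to, and the list of bonds that change. It could see no geometry of the saddle point, no energy and no charge. The whole reaction, with labels on the reacting atoms, is `CN(C)C(=O)[CH:1]=[N+:6]=[N-:9].NC(=O)[CH:3]=[CH2:8]>>CN(C)C(=O)[C@@H:1]1[N:6]=[N:9][C@@H:3](C(N)=O)[CH2:8]1`. To fix the names, partner A is `CN(C)C(=O)[CH:1]=[N+:6]=[N-:9]`, which bears C1, N6 and N9, and partner B is `[CH2:8]=[CH:3]C(N)=O`, which bears C3 and C8. In partner A the carbon C1 carries a dimethylamide group and is joined to N6, which in turn is joined to the terminal nitrogen N9. In partner B the carbon C3 carries a primary amide group, and C8 is the unsubstituted methylene end. Two new bonds are needed to make the product: C1-C8 forms, and N9-C3 forms. The product as drawn is a ring of five atoms, with one amide group on each of the two carbons next to the nitrogens.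

From these structures the forecaster reasoned that C1 acts as the nucleophilic end of partner A. It thought that the carbonyl of the acrylamide pulls electron density away from C8, so that C8 would be the place such a carbon attacks. The forecaster argued that the filled orbital of partner A meeting the empty orbital of partner B should be the main interaction. It reasoned that the amide group on C1 would pull that filled orbital down and weaken the interaction, so the barrier should be neither small nor forbidding. The forecaster assumed that the cost of bringing two molecules together would add to the free energy. For the geometry, the forecaster expected C1-C8 to be the tighter of the two contacts at the saddle point, and it expected N9-C3 to be clearly looser. The forecaster judged that both contacts would still be stretched well beyond their lengths in the product and that the alkene would only have started to bend at its carbons, so it expected an early transition state.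

Now to what the calculation has for the geometry. The optimised saddle point has the reacting atoms in a ring of five, and it shows a C1-C8 distance of 2.12 Å at the transition state. For this carbon-carbon contact, the forecast of 2.20 Å for C1-C8 came out 0.08 Å too long, which counts as a hit. The other contact, from the terminal nitrogen to the substituted alkene carbon, comes out as an N9-C3 distance of 2.33 Å. The forecast of 2.60 Å for N9-C3 came out 0.27 Å too long. For scale, the finished ring has a C1-C8 distance of 1.53 Å at the product end of the path and an N9-C3 distance of 1.49 Å.

How far have the bonds come at that point? A word on terms: by bond order is meant the Wiberg bond order in the IAO basis, by charge the IAO charge, at B3LYP-D3(BJ)/def2-SVP. Counted that way, C1-C8 has made 42% of its change in bond order at the transition state, and N9-C3 has made 28% of its change in bond order. The calculation also says that on average the two forming bonds stand at 35% of their change in bond order. The bonds already present in the two partners stand at a bond order of 1.51 for C8-C3 and a bond order of 2.34 for N6-N9. As to where the saddle point lies on the way to the ring, the blind forecast that the transition state would be early holds: the saddle point is early.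

What remains is the height of the climb. The convention comes before the number: barriers are counted from the separated molecules; unless something else is named they are given in free energy (low modes after Grimme, 1 M), in the gas phase, at B3LYP-D3(BJ)/def2-TZVP//B3LYP-D3(BJ)/def2-SVP. A look at where the electronic energy goes is useful to a chemist who thinks in terms of bending molecules into shape: the 20.3 kcal/mol of electronic energy to distort partner A, the 7.5 kcal/mol of electronic energy to distort partner B and the electronic interaction energy of -19.5 kcal/mol between them add up to the barrier of 8.3 kcal/mol in electronic energy above the separated molecules at B3LYP-D3(BJ)/def2-SVP in the gas phase. The finished ring lies at a -9.4 kcal/mol reaction energy in free energy (low modes after Grimme, 1 M) between the separate, relaxed molecules of the two sides at B3LYP-D3(BJ)/def2-TZVP//B3LYP-D3(BJ)/def2-SVP in the gas phase. The quantity that was asked for is the free energy of activation, and for it the computed result is a 24.2 kcal/mol barrier in free energy (low modes after Grimme, 1 M) above the separated molecules at B3LYP-D3(BJ)/def2-TZVP//B3LYP-D3(BJ)/def2-SVP in the gas phase. Set against that number, the blind forecast of 22.0 kcal/mol for the barrier in free energy (low modes after Grimme, 1 M) above the separated molecules at B3LYP-D3(BJ)/def2-TZVP//B3LYP-D3(BJ)/def2-SVP in the gas phase came out 2.2 kcal/mol too low. For steps of this kind the more reliable ωB97M-V/def2-TZVP puts the reaction energy about 11 kcal/mol lower than B3LYP-D3(BJ)/def2-TZVP does, which would make it about -20 kcal/mol in free energy for this step.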